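I start from the drawing: `CC(C)/[CH:8]=[S+:4]/[O-:5].COC[CH:3]=[CH2:1]>>COC[C@H:3]1[O:5][S:4][C@H:8](C(C)C)[CH2:1]1`. Two new bonds have to form, C8-C1 and O5-C3. Each one joins an end of the sulfine to an end of the alkene. C8-S4 drops to a single bond. C1-C3 drops to a single bond. C1 is the methylene end of the alkene, and C3 is the alkene carbon that bears the methoxymethyl group. C8 bears the isopropyl group. S4 stays in the middle, bonded to both C8 and O5. The formal plus charge on S4 and the formal minus charge on O5 are gone in the product. I count the ring: C3, O5, S4, C8 and C1 make a ring of five atoms.

The step drawn here, read from left to right, is a 1,3-dipolar cycloaddition of a sulfine (a thiocarbonyl oxide) to an alkene. This sulfine has two forms, and this step starts from the one with the larger group on carbon across from the oxygen; its barrier and reaction energy count from that form alone.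

At the saddle point the reacting atoms form a ring of five atoms, and the shape is exo. Now the questions. How high is the barrier of this step? It is one saddle point, but which energy do I quote for it? From which starting point do I count? I take these in turn and commit to each number before I move on.

I need a convention, and I fix it here: unless something else is named, an energy here is an electronic energy at ωB97M-V/def2-TZVP on geometries from B3LYP-D3(BJ)/def2-SVP in the gas phase and a barrier is counted from the separated molecules. On that footing I write down a barrier of 18.6 kcal/mol at ωB97M-V/def2-TZVP//B3LYP-D3(BJ)/def2-SVP in the gas phase, in electronic energy, above the separated molecules. That is my anchor.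

Now I walk through the kinds of energy, one term at a time. Zero-point energy is the vibrational energy that a molecule keeps even in its lowest vibrational state. With that term in, I have a barrier of 20.3 kcal/mol at ωB97M-V/def2-TZVP//B3LYP-D3(BJ)/def2-SVP in the gas phase, in electronic energy with zero-point energy, above the separated molecules. Next I step to enthalpy, and I note a barrier of 19.6 kcal/mol at ωB97M-V/def2-TZVP//B3LYP-D3(BJ)/def2-SVP in the gas phase, in enthalpy, above the separated molecules. Free energy is the next kind, and I write a barrier of 33.2 kcal/mol at ωB97M-V/def2-TZVP//B3LYP-D3(BJ)/def2-SVP in the gas phase, in free energy (harmonic, 1 atm), above the separated molecules. Then I change the treatment of the low modes, which brings me to a barrier of 34.0 kcal/mol at ωB97M-V/def2-TZVP//B3LYP-D3(BJ)/def2-SVP in the gas phase, in free energy (low modes after Grimme, 1 atm), above the separated molecules. The standard state comes next. I keep that treatment of the low modes and take a barrier of 32.2 kcal/mol at ωB97M-V/def2-TZVP//B3LYP-D3(BJ)/def2-SVP in the gas phase, in free energy (low modes after Grimme, 1 M), above the separated molecules. Back with the harmonic modes, I have a barrier of 31.3 kcal/mol at ωB97M-V/def2-TZVP//B3LYP-D3(BJ)/def2-SVP in the gas phase, in free energy (harmonic, 1 M), above the separated molecules.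

So far every count began at the separated molecules. Now I move the zero. The two partners also form a complex, and that minimum is a starting point of its own. From it the calculation puts a barrier of 23.4 kcal/mol at ωB97M-V/def2-TZVP//B3LYP-D3(BJ)/def2-SVP in the gas phase, in electronic energy, above the complex of the two partners. Staying with the complex, I turn to free energy again and find a barrier of 25.8 kcal/mol at ωB97M-V/def2-TZVP//B3LYP-D3(BJ)/def2-SVP in the gas phase, in free energy (low modes after Grimme, 1 atm), above the complex of the two partners.

How far apart do the two zeros lie? Counted from the complex of the two partners the barrier in electronic energy at B3LYP-D3(BJ)/def2-SVP in the gas phase is 9.1 kcal/mol higher than counted from the separated molecules. The depth of the complex is no sharp number here: in a double-zeta basis close partners borrow each other's basis functions, and that lowers both the complex and the transition state by a few kcal/mol against the separated molecules.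

Where does the step lead? I look at the two ends of the path. The path shows a -36.5 kcal/mol reaction energy at B3LYP-D3(BJ)/def2-SVP in the gas phase, in electronic energy, between the minima at the two ends of the path. The calculation also finds a -31.3 kcal/mol reaction energy at ωB97M-V/def2-TZVP//B3LYP-D3(BJ)/def2-SVP in the gas phase, in electronic energy, between the minima at the two ends of the path.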